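`c1c(c[cH:1][c:8]([N:2]2[CH2:9][CH2:7][CH:6]([CH2:5][CH2:3]2)[NH:4][C@@H](c2cccnc2)c2c(cc(cc2)Cl)F)c1)C(F)(F)F`

A: The ring that moves is C7-C9-N2-C3-C5-C6, shown here: `c1c(c[cH:1][c:8]([N:2]2[CH2:9][CH2:7][CH:6]([CH2:5][CH2:3]2)[NH:4][C@@H](c2cccnc2)c2c(cc(cc2)Cl)F)c1)C(F)(F)F`

B: What happens here is a piperidine ring leaving its chair.

A: What hangs on that ring?

B: N2 bonds through C8 to an aryl ring with a trifluoromethyl group opposite C8. C6 bonds to N4, and N4 leads to a carbon that carries a pyridine ring and an aryl ring with fluoro and chloro groups.

A: What is the path?

B: The ring sets out as a chair and finishes as a twist-boat. The chair is the one in which N4 on C6 is equatorial.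

A: Does the path stop there?

B: The other chair lies beyond this step and was not calculated.

A: What supplied the numbers?

B: The source of both geometries and energies is OrbMol v2, a neural network potential.

A: What did the blind forecast reason from the drawing?

B: The forecaster took the flip of a saturated carbon ring as the baseline, with a sizeable barrier and a twist-boat some way above the chair. N2 carried an aryl ring with a strongly withdrawing trifluoromethyl group, and the forecaster reasoned that its lone pair spread into that ring and left N2 nearly flat. A flattened N2 seemed to demand less torsion about C3-N2 and C9-N2, and carbon-nitrogen bonds were judged cheaper to twist than carbon-carbon bonds, so eclipsing on the way up looked less costly. The aryl group was thought to keep its alignment with the nitrogen plane in the twist form, perhaps easing contact between its ortho hydrogens, including the one at C1, and the neighbouring ring methylenes. The large group on N4 was pictured swinging into a roomy pseudo-equatorial site at little cost, with the distant aromatic rings as spectators. The forecast therefore settled on a barrier a little below the carbon-ring baseline and a twist-boat moderately above the chair.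

A: What happens at N2 along the path?

B: In the chair the angle sum at N2 is about 345°, at the saddle point 358°, in the twist-boat about 360°. The departure from flat about N2-C8 is about 15° at the saddle.

A: And the ring as a whole?

B: The total pucker of the ring moves from 0.57 Å through 0.65 Å at the saddle point to 0.74 Å.

A: What did the calculation learn from?

B: The potential was fitted to ωB97M-V in def2-TZVPD.

A: Then what are the energies?

B: The scale is gas-phase electronic energy, from the starting form, except where stated. The path crosses a 6.0 kcal/mol barrier in electronic energy. The path began from one starting conformer. The guess for the barrier in electronic energy, 9.5 kcal/mol, proved 3.5 kcal/mol too high. Thermal terms give 6.2 kcal/mol as the free energy of activation at 298 K (Grimme's treatment of low modes).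

A: Where does the step finish?

B: The step ends 3.4 kcal/mol above its start in electronic energy. The free energy of the step at 298 K comes to 2.8 kcal/mol. The ring also faces a barrier of 2.6 kcal/mol in electronic energy for the way back. The guess for end minus start in electronic energy, 4.8 kcal/mol, proved 1.4 kcal/mol too high.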